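Question: which bonds change in `COC(=O)[C:9]#[N+:3][N-:7]C.C1COC([C:8]#[N:6])O1>>COC(=O)[c:9]1[n:3][n:7](C)[c:8](C2OCCO2)[n:6]1`, and what barrier does this step have in two kinds of calculation on one set of geometries?

The step drawn here, read from left to right, is a 1,3-dipolar cycloaddition of a nitrile imine to a nitrile.

Two bonds have to be made, C9-N6 and N7-C8, and none is drawn as broken. The nitrile imine `COC(=O)[C:9]#[N+:3][N-:7]C` supplies a chain of three atoms. C9 stands at one end of that chain: it carries the methyl ester group through the carbonyl carbon and is triply bonded to N3, which bears the formal positive charge. N3 is singly bonded to N7 at the other end, and N7 bears the formal negative charge and a methyl group. The nitrile `C1COC([C:8]#[N:6])O1` supplies C8 and N6, joined by a triple bond. C8 is attached to a five-membered ring of two oxygens and three carbons, at the ring carbon that lies between the two oxygens and carries one hydrogen. N6 is the bare end of the cyano group.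

In the product `COC(=O)[c:9]1[n:6][c:8](C2OCCO2)[n:7](C)[n:3]1`, the new bonds C9-N6 and N7-C8 close a five-membered ring of three nitrogens and two carbons. C9-N3 and N6-C8, triple in the reactants, are double bonds in this ring, and the formal charges on N3 and N7 are gone. C9 bears the ester group, N7 the methyl group and C8 the ring with the two oxygens.

Geometries from B3LYP-D3(BJ)/def2-SVP; on them electronic energies in the gas phase, barriers from the separated molecules.

+4.1 kcal/mol: by so much this step's barrier moves from B3LYP-D3(BJ)/def2-SVP, 2.5 kcal/mol, to B3LYP-D3(BJ)/def2-TZVP, 6.6 kcal/mol.

Of its class 39 steps are computed alike: for them that move has a median of +3.6 kcal/mol, and eight of ten lie between +2.6 kcal/mol and +4.2 kcal/mol: this step lies inside that span.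

For a next step of this class computed alike, add the class's median to its barrier at B3LYP-D3(BJ)/def2-SVP and allow 1.0 kcal/mol either way for the barrier at B3LYP-D3(BJ)/def2-TZVP: in the class itself that held for eight of ten or more of the steps.

With nothing added this step's barrier at B3LYP-D3(BJ)/def2-SVP lies 4.1 kcal/mol from the one at B3LYP-D3(BJ)/def2-TZVP; the class's median brings it to 6.1 kcal/mol, which is 0.5 kcal/mol off: within the allowance.

This step is one of the 39 steps counted.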